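`CO[C:4]1=[C:8](C)[CH2:5][S:7](=O)(=O)[CH2:2]1>>CO[C:4]([C:8](C)=[CH2:5])=[CH2:2].O=[S:7]=O`

`COC(=O)O[C:4]1=[C:8](C)[CH2:5][S:7](=O)(=O)[CH2:2]1>>COC(=O)O[C:4]([C:8](C)=[CH2:5])=[CH2:2].O=[S:7]=O`

The two reactions drawn here belong to one class: read from left to right, each is a cheletropic loss of sulfur dioxide from a 3-sulfolene to a diene.

What stays the same in both reactions is the ring: each starting material is a five-membered cyclic sulfone with one carbon-carbon double bond and a methyl group. S7 carries two oxygens and is bonded to two methylene carbons, C2 and C5. C2 is bonded to C4, C5 is bonded to C8, and C4 and C8 are the two ends of the ring double bond, with the methyl group on C8. In the methoxy member and the methoxycarbonyloxy member alike, C5-S7 and C2-S7 break, and the drawing shows no new bond between atoms that were apart. C5-C8 rises to a double bond, C4-C2 rises to a double bond, and C8-C4 drops to a single bond. The one thing changed is the group on C4, attached through oxygen: a methoxy group in the methoxy member, a methoxycarbonyloxy group in the methoxycarbonyloxy member. C4 has no bond to sulfur, and it stands right next to C2, which loses its bond to S7. The products are sulfur dioxide, made of S7 and its two oxygens, and an open-chain diene with methylene ends C2 and C5, still carrying the group on C4 and the methyl group on C8.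

The barriers are given at B3LYP-D3(BJ)/def2-SVP, in the gas phase, all of them; the two barriers have the same kind of zero: the reactant at its lowest located minimum; each structure is optimised at B3LYP-D3(BJ)/def2-SVP, and the harmonic frequencies are computed on it at the same level; which barrier is the lower is said only for gaps over 1.0 kcal/mol; zero-point-corrected means that the zero-point energy of the harmonic vibrations is added to the electronic energy.

For the methoxy member the barrier in electronic energy is 17.9 kcal/mol, for the methoxycarbonyloxy member it is 21.3 kcal/mol, a gap of 3.4 kcal/mol with the methoxy member as the lower.

In the zero-point-corrected energy the barrier is 16.3 kcal/mol for the methoxy member and 19.0 kcal/mol for the methoxycarbonyloxy member; the gap is 2.7 kcal/mol, and the lower barrier is the methoxy member's.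

The methoxy member's barrier moves by -1.6 kcal/mol from electronic energy to the zero-point-corrected energy, the methoxycarbonyloxy member's by -2.3 kcal/mol; taken as the methoxycarbonyloxy member's barrier less the methoxy member's, the gap is +3.4 kcal/mol in electronic energy and +2.7 kcal/mol in the zero-point-corrected energy, a move of 0.7 kcal/mol.

Over 397 counted pairs, made of 293 reactions of this class, a gap moves by 0.2 kcal/mol in the median where a barrier moves by 1.9 kcal/mol (sizes alone), and by 0.3 kcal/mol or less in eight pairs of ten; among the 225 pairs with a called gap in electronic energy the order is the same in the zero-point-corrected energy for 211, the other way round for none and too close to call for 14; this pair is among those counted.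

If a further pair of this class is in question, take the gap in electronic energy as the estimate of the gap in the zero-point-corrected energy, usually to within 0.3 kcal/mol; a barrier by itself moves by 1.9 kcal/mol in the median, at least twice as far as a gap (0.2 kcal/mol); what is counted is what the change of the kind of energy does to a pair's gap, not the error of the harmonic treatment.

For this pair the gap's move is 0.7 kcal/mol: beyond the 0.3 kcal/mol that covers eight cases of ten; the order of the two holds, with the methoxy member the lower in electronic energy as in the zero-point-corrected energy.

How often such an estimate holds was counted on some computed cases of the class; for further cases it may hold less often.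

The electronic barriers are better taken from ωB97M-V/def2-TZVP, which on the same geometries gives 31.4 kcal/mol for the methoxy member and 35.5 kcal/mol for the methoxycarbonyloxy member.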